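`CC(C)(C1OCCO1)[CH:4]=[O+:6][BH3-:8]`

Student: In this structure with boron on the oxygen, what happens along the path, and how high is the barrier?

Tutor: Let us begin with the drawing and take the atoms one at a time. C4 carries one hydrogen and a double bond to O6. Its third neighbour is a carbon with no hydrogen on it. That carbon holds two methyl groups and a five-membered ring with two oxygens in it. The ring is joined through its carbon that stands between those two oxygens. O6 bears a formal positive charge and links C4 to B8. B8 bears a formal negative charge and three hydrogens, and one of the three is named H8.

Written out with its labels, the step runs `CC(C)(C1OCCO1)[CH:4]=[O+:6][BH3-:8]>>CC(C)(C1OCCO1)[CH2:4][O:6][BH2:8]`.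

The step drawn here, read from left to right, is a hydride shift from boron to carbon in the Lewis adduct of a borane and a carbonyl compound.

Now compare the two sides atom by atom. On the right, C4 carries two hydrogens, one of them the former H8, and a single bond to O6. B8 keeps two hydrogens and stays on O6, and the formal charges on O6 and B8 are gone. So H8-C4 is the new bond and B8-H8 breaks. C4-O6 drops to a single bond.

Two things stay open in the drawing: the height of the barrier and the place of the transition state on the path. Both call for numbers, and these come from the calculation, so we need its conventions. Unless something else is named, an energy here is an electronic energy at B3LYP-D3(BJ)/def2-SVP in the gas phase, and a barrier is counted from the minimum at the reactant end of the path. Charges are IAO charges and bond orders are Wiberg bond orders in the IAO basis.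

How high is the barrier for carrying H8 across to C4? The climb comes out as a 15.0 kcal/mol barrier in electronic energy above the minimum at the reactant end of the path at B3LYP-D3(BJ)/def2-SVP in the gas phase. Beside it stands a 13.3 kcal/mol barrier in electronic energy above the minimum at the reactant end of the path at ωB97M-V/def2-TZVP//B3LYP-D3(BJ)/def2-SVP in the gas phase.

Where does the transition state lie? 2% of the stretch of the path in which the bonds change lies before the transition state.

And how far have the bond changes come at that transition state? Judged by how far the bond changes have come at the transition state, 6% on average (under 40% early, over 60% late), the transition state is early; the per cent of the stretch says where it lies on the way, which is another measure.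

Now follow the two bonds at H8, with C4 and B8 as the atoms to watch: 26% into the stretch of the path in which the bonds change, the electronic energy at B3LYP-D3(BJ)/def2-SVP in the gas phase stands at 12.1 kcal/mol above the minimum at the reactant end of the path; H8-C4 is 1.72 Å long (bond order 0.23), B8-H8 is 1.30 Å long (0.66).

Stay with H8-C4 and B8-H8 for one more look: 99% into that stretch the energy stands at -13.0 kcal/mol; H8-C4 is 1.12 Å long (bond order 0.88), B8-H8 is 2.02 Å long (0.04).

From the point at 99% of that stretch the energy has 24.6 kcal/mol yet to fall to the minimum at the product end of the path. The calculation gives a reaction energy of -37.6 kcal/mol in electronic energy between the minima at the two ends of the path at B3LYP-D3(BJ)/def2-SVP in the gas phase.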